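`CC(=O)[C:2]#[N+:9][O-:3].CCOC(=O)[C:8]#[CH:5]`

Five atoms make up the ring in which the bonds change: C2, N9 and O3 from one molecule, C8 and C5 from the other, as drawn in `CC(=O)[C:2]#[N+:9][O-:3].CCOC(=O)[C:8]#[CH:5]>>CCOC(=O)[c:8]1[c:2](C(C)=O)[n:9][o:3][cH:5]1`. The left-hand molecule is a small one: an acetyl group on C2, a triple bond from C2 to N9, and a single bond from N9 to O3. N9 carries the positive formal charge and O3 the negative one. The right-hand molecule has a carbon-carbon triple bond between C8 and C5, with the ethyl ester group on C8 and a hydrogen on C5. That puts a carbonyl group directly on each of the two carbons about to be joined, the ketone carbonyl of the acetyl group on C2 and the ester carbonyl on C8. Two new bonds tie the molecules to each other at both ends: C2-C8 forms and O3-C5 forms. C2-N9 drops from a triple to a double bond, and C8-C5 does the same. What is new in the product is a five-membered ring with no formal charges, and C2, C8 and C5 now each carry one group outside it: acetyl, ester and hydrogen.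

We have computed 47 reactions of this reaction's class ourselves and counted them into a card (a summary in numbers, counted over reactions of one class); as drawn, each of them is a 1,3-dipolar cycloaddition of a nitrile oxide to an alkyne; all of them pair a nitrile oxide with a terminal alkyne; the card takes, of each reaction, the path that bonds the substituted carbon of the alkyne to the carbon end of the dipole. Measured from the separated molecules, every barrier here is an electronic energy at ωB97M-V/def2-TZVP//B3LYP-D3(BJ)/def2-SVP in the gas phase. From 10.7 kcal/mol to 16.7 kcal/mol run the middle eight tenths of the card's barriers; the median of all is 14.2 kcal/mol. On its own members, one left out at a time, the card's estimate errs by 1.9 kcal/mol on the mean and stays within two kcal/mol for 66% of them. Estimated from the other members alone, this reaction's barrier is 14.4 kcal/mol. This reaction's calculated barrier is 9.8 kcal/mol. Among the card's barriers this one lies under the lower end of the span that holds eight of ten. By 4.6 kcal/mol the estimate is too high: a miss larger than the card's mean error, 1.9 kcal/mol. At the saddle point, C2-C8 spans 2.20 Å to 2.29 Å over the card's middle eight tenths, is estimated at 2.25 Å and calculated at 2.25 Å; O3-C5 spans 2.26 Å to 2.39 Å over the card's middle eight tenths, is estimated at 2.32 Å and calculated at 2.35 Å.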